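On the alkene side of the step `[CH:6]#[N+:7][CH2-:8].C[C:3](C(F)(F)F)=[CH2:9]>>C[C@:3]1(C(F)(F)F)[CH:6]=[N:7][CH2:8][CH2:9]1`, C3 bears a trifluoromethyl group and a methyl group, and its double-bond partner C9 is a methylene end with two hydrogens.

The step drawn here, read from left to right, is a 1,3-dipolar cycloaddition of a nitrile ylide to an alkene.

The nitrile ylide `[CH:6]#[N+:7][CH2-:8]` is a chain of three heavy atoms with a formal positive charge on N7 and a formal negative charge on C8. Its end atom C6 carries one hydrogen and is triple-bonded to N7, and its other end atom C8 is a methylene carbon. The alkene `[CH2:9]=[C:3](C)C(F)(F)F` is a neutral molecule in which C3 carries no hydrogen. The product `C[C@:3]1(C(F)(F)F)[CH:6]=[N:7][CH2:8][CH2:9]1` is one neutral molecule built on a five-membered ring of four carbon atoms and one nitrogen atom. Two bonds are new on the product side. C6-C3 forms between the hydrogen-carrying end of the ylide and the alkene carbon with the trifluoromethyl group. C8-C9 forms between the methylene end of the ylide and the methylene end of the alkene. No pair of bonded atoms comes apart: C3-C9 drops to a single bond, and the triple bond at N7 appears as a double bond to C6. Both formal charges are gone from the product. C3 now carries four different groups and is drawn with one definite configuration.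

In this class two molecules become one; the geometries, the harmonic frequencies and the energies all come from one level, B3LYP-D3(BJ)/def2-SVP in the gas phase; for both reaction energies the reactant side's energy is taken off the product side's: a difference between the separate, relaxed molecules of the two sides; each species counts as an ideal gas at 1 atm, 298.15 K. This step's reaction energy: -70.9 kcal/mol in electronic energy, -51.5 kcal/mol in free energy; the correction is +19.4 kcal/mol. Two molecules end as one, so free motion has turned into vibration: the entropy term alone comes to +14.7 kcal/mol; beside the entropy term stands +4.7 kcal/mol of zero-point energy and thermal enthalpy. Across all classes, over 22,021 computed steps in which two molecules become one (none larger than 28 non-hydrogen atoms), around a median of +18.1 kcal/mol, four in five of the corrections lie from +16.1 kcal/mol to +19.7 kcal/mol; a step of an unknown class can go by this: add 18.1 kcal/mol to its electronic reaction energy, give or take 2.0 kcal/mol. That margin comes from the classes counted, most of them cycloadditions, and does not hold for every class: many steps that join two molecules add only about 15 kcal/mol. In this class by itself 262 steps are counted: a median correction of +19.4 kcal/mol, with four in five from +18.3 kcal/mol to +20.3 kcal/mol; this step lies inside that range. The finer rule puts the reaction energy in free energy of a further step of the class at its electronic reaction energy plus 19.4 kcal/mol, margin 1.1 kcal/mol, as far as that range reaches from the median; what the margin covers is the correction's spread, not the error of a reaction energy. For this step the count of molecules alone leads to -52.8 kcal/mol, the calculation to -51.5 kcal/mol: a gap of 1.3 kcal/mol, inside the count's margin of 2.0 kcal/mol. The class's rule on this step: -70.9 kcal/mol plus 19.4 kcal/mol gives -51.5 kcal/mol, which is the computed value to the tenth; here the class's rule comes nearer.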